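Student: How far does the barrier of this fragmentation move when the energy is taken at another level of theory?

Tutor: Let us start from the structures. The reactant is `[H]/N=[CH:5]/[C:3](=C)[C:9](=O)[NH:7]N`. C3 is the centre of the carbon skeleton: it carries a terminal methylene group through a double bond, the imine carbon C5 on one side and the carbonyl carbon C9 on the other. C5 bears one hydrogen and is doubly bonded to an imine nitrogen. C9 is doubly bonded to oxygen and singly bonded to N7, and N7 in turn carries a hydrogen and an amino group. The products are `C=[C:3]=[C:9]=O` and `[H]/N=[CH:5]/[NH:7]N`.

Now read off what has to happen. In the second product C5 is attached to N7, so N7-C5 forms. C5 has left the carbon skeleton, so C3-C5 breaks. N7 has left the carbonyl carbon, so N7-C9 breaks. In the first product C9-C3 rises to a double bond, which leaves a chain of cumulated double bonds from the methylene group to the oxygen. At the saddle point the reacting atoms C3, C5, N7 and C9 form a ring of four atoms.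

The saddle point and the minima on both sides of it were optimised at B3LYP-D3(BJ)/def2-SVP, and the other levels are single points on those geometries. What is open, then? How high is the climb at each level? How does the cost of the whole step come out at each of them? A convention comes before any number: energies are given in electronic energy at B3LYP-D3(BJ)/def2-SVP in the gas phase, unless something else is named, and a barrier is counted from the minimum at the reactant end of the path.

For the barriers, the calculation gives the following: on the geometries optimised at B3LYP-D3(BJ)/def2-SVP, the saddle point's and those of the minima on both sides, the barrier in electronic energy above the minimum at the reactant end of the path in the gas phase comes to 77.2 kcal/mol at B3LYP-D3(BJ)/def2-SVP, 77.1 kcal/mol at B3LYP/def2-SVP, 78.4 kcal/mol at M06-2X/def2-TZVP and 78.8 kcal/mol at ωB97M-V/def2-TZVP.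

The reaction energies come next. The geometry's own level gives a reaction energy of 43.0 kcal/mol in electronic energy between the minima at the two ends of the path at B3LYP-D3(BJ)/def2-SVP in the gas phase. Leaving the dispersion term out, the calculation gives a reaction energy of 40.2 kcal/mol in electronic energy between the minima at the two ends of the path at B3LYP/def2-SVP//B3LYP-D3(BJ)/def2-SVP in the gas phase. The next level gives a reaction energy of 44.2 kcal/mol in electronic energy between the minima at the two ends of the path at M06-2X/def2-TZVP//B3LYP-D3(BJ)/def2-SVP in the gas phase. The remaining level gives a reaction energy of 45.1 kcal/mol in electronic energy between the minima at the two ends of the path at ωB97M-V/def2-TZVP//B3LYP-D3(BJ)/def2-SVP in the gas phase.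

Now your question itself, level by level in the same order. According to the calculation, going from B3LYP-D3(BJ)/def2-SVP to B3LYP/def2-SVP//B3LYP-D3(BJ)/def2-SVP, in electronic energy in the gas phase, moves the barrier, counted from the minimum at the reactant end of the path, by 0.1 kcal/mol, which counts as about the same. Next, going from B3LYP-D3(BJ)/def2-SVP to M06-2X/def2-TZVP//B3LYP-D3(BJ)/def2-SVP, in electronic energy in the gas phase, raises the barrier, counted from the minimum at the reactant end of the path, by 1.3 kcal/mol. Finally, going from B3LYP-D3(BJ)/def2-SVP to ωB97M-V/def2-TZVP//B3LYP-D3(BJ)/def2-SVP, in electronic energy in the gas phase, raises the barrier, counted from the minimum at the reactant end of the path, by 1.6 kcal/mol.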